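`C[C@@H:5]([CH2:2][CH:3]=[CH2:6])[C:9](F)=[CH2:4]`

A methyl group sits on C5 and a fluorine on C9, and the C5-C9 bond joins these two carbons. C5 also carries C2, which leads through C3 to the alkene end C6, while C9 is doubly bonded to C4. The reaction as drawn is `C[C@@H:5]([CH2:2][CH:3]=[CH2:6])[C:9](F)=[CH2:4]>>C/[CH:5]=[C:9](/F)[CH2:4][CH2:6][CH:3]=[CH2:2]`. As drawn, from left to right, this step is a Cope rearrangement. In this one step C6-C4 forms and C2-C5 breaks. C3-C2 rises to a double bond and C5-C9 rises to a double bond, while C6-C3 drops to a single bond and C9-C4 drops to a single bond. The reacting atoms form a ring of six atoms, and at the saddle point this ring is a boat.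

From the structures, the forecaster reasoned that the methyl group on C5 would stabilise the radical-like character of the allyl halves. That effect should lower the barrier slightly against the bare parent diene. The forecaster judged that the fluorine on C9 would have a limited effect on the transition state. The forecaster reasoned that a boat would bring C9 and C3 close and would add repulsion absent from a chair. That penalty was expected to place the barrier above that of an unhindered chair. For the overall energy, the forecaster reasoned that a trisubstituted alkene in the product would replace the disubstituted alkene of the reactant. That gain in substitution should make the step mildly downhill.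

Unless the sentence names something else, read every energy as electronic energy at ωB97M-V/def2-TZVP on geometries from B3LYP-D3(BJ)/def2-SVP in the gas phase and every barrier as measured from the reactant at its lowest located minimum. One set of structures, the saddle point and the minima on both sides as optimised at B3LYP-D3(BJ)/def2-SVP, gives a barrier in electronic energy above the reactant at its lowest located minimum in the gas phase of 38.4 kcal/mol at B3LYP-D3(BJ)/def2-SVP, 41.1 kcal/mol at B3LYP/6-31G(d), 43.7 kcal/mol at M06-2X/6-31G(d), 43.2 kcal/mol at M06-2X/def2-TZVP and 45.0 kcal/mol at ωB97M-V/def2-TZVP. The blind forecast of 39.0 kcal/mol for the barrier in electronic energy above the reactant at its lowest located minimum at ωB97M-V/def2-TZVP//B3LYP-D3(BJ)/def2-SVP in the gas phase came out 6.0 kcal/mol too low.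

The count can also begin elsewhere. From the minimum at the reactant end of the path, the step has a barrier that comes to 43.7 kcal/mol in electronic energy above the minimum at the reactant end of the path at ωB97M-V/def2-TZVP//B3LYP-D3(BJ)/def2-SVP in the gas phase.

The choice of level gives a second set of comparisons on these structures. Starting from the geometries' own level, going from B3LYP-D3(BJ)/def2-SVP to B3LYP/6-31G(d)//B3LYP-D3(BJ)/def2-SVP, in electronic energy in the gas phase, raises the barrier, counted from the reactant at its lowest located minimum, by 2.7 kcal/mol. On the same structures, going from B3LYP-D3(BJ)/def2-SVP to M06-2X/6-31G(d)//B3LYP-D3(BJ)/def2-SVP, in electronic energy in the gas phase, raises the barrier, counted from the reactant at its lowest located minimum, by 5.3 kcal/mol. For the third comparison, going from B3LYP-D3(BJ)/def2-SVP to M06-2X/def2-TZVP//B3LYP-D3(BJ)/def2-SVP, in electronic energy in the gas phase, raises the barrier, counted from the reactant at its lowest located minimum, by 4.8 kcal/mol.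

The step leads to the product. The path closes with a reaction energy of 0.1 kcal/mol in electronic energy between the minima at the two ends of the path at ωB97M-V/def2-TZVP//B3LYP-D3(BJ)/def2-SVP in the gas phase. The calculation adds a reaction energy of -0.9 kcal/mol in electronic energy between the minima at the two ends of the path at B3LYP-D3(BJ)/def2-SVP in the gas phase. The step ends on a reaction energy of 0.3 kcal/mol in electronic energy between the reactant and the product, each at its lowest located minimum at ωB97M-V/def2-TZVP//B3LYP-D3(BJ)/def2-SVP in the gas phase. The blind forecast of -4.0 kcal/mol for the reaction energy in electronic energy between the reactant and the product, each at its lowest located minimum at ωB97M-V/def2-TZVP//B3LYP-D3(BJ)/def2-SVP in the gas phase came out 4.3 kcal/mol too low.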